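`C[C:7]#[N+:6][CH-:4]/[C:5](C)=[N:8]/C1CC1`

Groups first, straight off the drawing: C7 carries a methyl group, C5 carries another methyl group and N8 carries a cyclopropyl group, in `C[C:7]#[N+:6][CH-:4]/[C:5](C)=[N:8]/C1CC1>>C[c:7]1[n:6][cH:4][c:5](C)[n:8]1C1CC1`. As drawn, from left to right, this step is a ring closure of a C-imidoyl nitrile ylide to an imidazole. On the left stands one open-chain molecule, and its only ring is the cyclopropyl group. The atoms C7, N6, C4, C5 and N8 lie in that order along the chain, with C7 and N8 at its two ends. N6 bears the formal plus charge, and C4 bears the formal minus charge and one hydrogen. C7 is triply bonded to N6, and C5 is doubly bonded to N8. On the right stands one neutral molecule, an imidazole: a five-membered ring of three carbon atoms and two nitrogen atoms, with no formal charge anywhere. The one new bond is C7-N8, from the nitrile carbon to the imidoyl nitrogen, and it closes the ring between the chain's two ends. No link between two atoms is gone in the drawing; the bonds that are lost are multiple bonds. C7-N6 drops from a triple bond to a double bond. C5-N8 drops to a single bond. C4-C5 rises to a double bond. In this class one molecule becomes another; everything here is at B3LYP-D3(BJ)/def2-SVP in the gas phase, the geometries and harmonic frequencies too; both reaction energies are taken between the reactant and the product, each at its lowest located minimum, the reactant side's energy being taken off the product side's; each species counts as an ideal gas at 1 atm, 298.15 K. A correction of +5.1 kcal/mol leads from this step's reaction energy of -58.2 kcal/mol in electronic energy to -53.1 kcal/mol in free energy. The correction splits into +2.0 kcal/mol from zero-point energy and thermal enthalpy and +3.1 kcal/mol from the entropy term. Leaving the class aside and counting all 14,077 computed steps in which one molecule becomes another, none larger than 26 non-hydrogen atoms, the median correction is 0.0 kcal/mol, four in five from -1.7 kcal/mol to +2.8 kcal/mol; a step of an unknown class can go by its electronic reaction energy alone, give or take 2.8 kcal/mol. +4.9 kcal/mol is the median correction of 43 counted steps of this one class; four in five of them lie from +4.0 kcal/mol to +5.7 kcal/mol; this step's own correction lies inside that range. The class's rule gives a further step's reaction energy in free energy as its electronic reaction energy plus 4.9 kcal/mol, give or take 0.9 kcal/mol, as far as that range reaches from the median; neither margin says how accurate a reaction energy is at this level: each measures the spread of the correction. This step by the coarser rule: -58.2 kcal/mol unchanged, against -53.1 kcal/mol from the calculation, a gap of 5.1 kcal/mol, outside that rule's margin of 2.8 kcal/mol. The class's rule yields -58.2 kcal/mol plus 4.9 kcal/mol, that is -53.3 kcal/mol, and leaves 0.2 kcal/mol to the computed -53.1 kcal/mol: inside the class's margin of 0.9 kcal/mol; the nearer estimate is the class's. B3LYP-D3(BJ)/def2-SVP puts this step's electronic reaction energy too high: on the same geometries ωB97M-V/def2-TZVP gives -65.7 kcal/mol.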